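How much of the new ring exists at the top of this climb, and how high is that top? The step as drawn: `CC(C)/[CH:1]=[S+:6]/[O-:5].CO[C:8]#[C:2]C>>CO[C:8]1=[C:2](C)[O:5][S:6][C@@H:1]1C(C)C`. The step drawn here, read from left to right, is a 1,3-dipolar cycloaddition of a sulfine (a thiocarbonyl oxide) to an alkyne. This sulfine has two forms, and this step starts from the one with the larger group on carbon across from the oxygen; its barrier and reaction energy count from that form alone. Partner A is `CC(C)/[CH:1]=[S+:6]/[O-:5]`, which bears C1, O5 and S6, and partner B is `C[C:2]#[C:8]OC`, which bears C2 and C8.

Reading the labels: C1 carries a hydrogen and the isopropyl group and is double-bonded to S6, and S6 carries O5. S6 has the formal plus charge, O5 the formal minus. On the alkyne, C8 bears the methoxy group and C2 the methyl group. Two bonds form, C1-C8 and O5-C2. C1-S6 drops to a single bond and C8-C2 drops to a double bond. The product ring holds five atoms: C1, C8, C2, O5 and S6.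

Conventions for the next part: charges are IAO charges and bond orders are Wiberg bond orders in the IAO basis, at B3LYP-D3(BJ)/def2-SVP. Open points: does the path pause anywhere, how long are the forming bonds at the top, and how far has each come?

The path has a single stage. The optimised structure at the top has lengths of 2.16 Å for C1-C8 and 2.32 Å for O5-C2 at the transition state. For comparison, the finished ring has C1-C8 at 1.52 Å at the product end of the path and O5-C2 at 1.36 Å. In bond orders, the bond order of C1-C8 at the transition state, 0.35, is larger than that of O5-C2, 0.23. Against the product bonds, the two forming bonds have made 29% of their change in bond order on average at the transition state, and the transition state is early.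

Now the energies. Here the level is ωB97M-V/def2-TZVP//B3LYP-D3(BJ)/def2-SVP in the gas phase, energies are told in electronic energy and a barrier is measured from the separated molecules, save where something else is named. How high is the top? The calculation gives a 20.6 kcal/mol barrier above the separated molecules, in electronic energy at ωB97M-V/def2-TZVP//B3LYP-D3(BJ)/def2-SVP in the gas phase.

What does bending each partner into shape cost, and what comes back once they interact? The 11.9 kcal/mol of electronic energy to distort partner A, the 12.3 kcal/mol of electronic energy to distort partner B and the electronic interaction energy of -14.3 kcal/mol between them add up to the barrier of 9.9 kcal/mol in electronic energy above the separated molecules at B3LYP-D3(BJ)/def2-SVP in the gas phase.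

Which partner gives electrons? The gap from the HOMO of partner B to the LUMO of partner A at B3LYP-D3(BJ)/def2-SVP, 4.2 eV, is smaller than the gap from the HOMO of partner A to the LUMO of partner B at B3LYP-D3(BJ)/def2-SVP, 8.1 eV. In the calculation, partner B has given up 0.04 e of charge at the transition state, and partner A has taken up 0.04 e of charge at the transition state.

Last open point: where does the step end? It ends at a reaction energy of -59.1 kcal/mol between the separate, relaxed molecules of the two sides, in electronic energy at ωB97M-V/def2-TZVP//B3LYP-D3(BJ)/def2-SVP in the gas phase.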